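In `CC(C)[C:4](=[CH2:6])[N-:8][N+:5]#[C:2]C>>CC(C)[C:4]1=[N:8][N:5]=[C:2](C)[CH2:6]1`, an isopropyl group sits on C4 and a methyl group on C2, and these are the two carbon substituents on the reacting atoms. As drawn, from left to right, this step is a 1,5-electrocyclisation of an N-vinyl nitrile imine.

For a synthetic chemist, the reactant is easiest to take as a chain of five heavy atoms: C6, C4, N8, N5, C2. C6 is a bare methylene end, carrying two hydrogens, and it is double-bonded to C4. C4 holds the isopropyl group and is the vinyl carbon attached to nitrogen, joined by a single bond to N8. N8 carries the formal negative charge and has no substituent beyond its two chain neighbours. N5 carries the formal positive charge and is bonded to N8 on one side and, by a triple bond, to C2 on the other. C2 has the methyl group as its one other neighbour. The molecule is neutral overall, with its two formal charges on adjacent nitrogens, and the two ends of the chain, C6 and C2, are unconnected. No hydrogen has to move, and neither the isopropyl group nor the methyl group takes part in a bond change.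

Going from left to right, C2-C6 forms, the one new bond of the step, and it joins the two ends of the chain. C4-C6 drops to a single bond. N8-C4 rises to a double bond. C2-N5, triple on the left, is double on the right. N8-N5 is drawn as a single bond on both sides. Nothing breaks outright. The product is an uncharged five-membered ring holding two carbon-nitrogen double bonds, with C4 and C2 each still carrying its group and C6 now a ring methylene between them.

The geometries come from B3LYP-D3(BJ)/def2-SVP; the barriers, electronic energies in the gas phase, count from the reactant at its lowest located minimum. This step's barrier reads 18.6 kcal/mol at M06-2X/def2-TZVP and 14.8 kcal/mol at ωB97M-V/def2-TZVP, a move by -3.8 kcal/mol. The 99 steps of its class computed alike show -4.1 kcal/mol in the median for that change, eight of ten between -5.1 kcal/mol and -3.7 kcal/mol: this step lies inside that span. What to allow for on a next step of this class computed alike: 1.0 kcal/mol around the barrier at M06-2X/def2-TZVP with the class's median added, as in eight of ten or more of these steps. For this step the sum is 14.5 kcal/mol and the barrier at ωB97M-V/def2-TZVP 14.8 kcal/mol: 0.3 kcal/mol apart, within the allowance; with nothing added the two barriers lie 3.8 kcal/mol apart; this step is itself among the 99 steps counted.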